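`Fc1c(F)c(F)c([N:4]=[N+:9]=[N-:7])c(F)c1F.C[C:6](C(=O)C(F)(F)F)=[CH2:2]`

The ring to keep in mind: at the saddle point the reacting atoms N4, N9, N7, C2 and C6 form a ring of five atoms. The step itself: `Fc1c(F)c(F)c([N:4]=[N+:9]=[N-:7])c(F)c1F.C[C:6](C(=O)C(F)(F)F)=[CH2:2]>>C[C@:6]1(C(=O)C(F)(F)F)[N:4](c2c(F)c(F)c(F)c(F)c2F)[N:9]=[N:7][CH2:2]1`.

The step drawn here, read from left to right, is a 1,3-dipolar cycloaddition of an azide to an alkene.

Reading the structures, N4 carries the pentafluorophenyl ring, N9 is the middle nitrogen of the azide and N7 its terminal one. On the alkene, C2 is a methylene end, and C6 carries a methyl group and a carbonyl group bearing a trifluoromethyl group. Two bonds form, N4-C6 and N7-C2. C6-C2 drops to a single bond, and so does N4-N9. In the drawn product, N9 and N7 are joined by a double bond. Note for later: the saddle point is s-trans, with the oxygen of the carbonyl group on C6 on the side of its bond to C6 away from the double bond C6-C2.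

The saddle point and the minima on both sides were optimised at B3LYP-D3(BJ)/def2-SVP. Every other level here is a single point on those geometries. Open questions for me: how high is the barrier at each level? What does each change of level do to the number, and in which direction?

Convention for these notes: unless the sentence names something else, read every energy as electronic energy at B3LYP-D3(BJ)/def2-SVP in the gas phase and every barrier as measured from the separated molecules.

Shifts first, one level at a time. Start with the level that changes the basis set alone. Set against B3LYP-D3(BJ)/def2-SVP, B3LYP-D3(BJ)/6-31G(d)//B3LYP-D3(BJ)/def2-SVP lowers the barrier, counted from the separated molecules, by 1.8 kcal/mol; both barriers are in electronic energy in the gas phase. Next, keep that basis set and change the functional. Set against B3LYP-D3(BJ)/def2-SVP, M06-2X/6-31G(d)//B3LYP-D3(BJ)/def2-SVP raises the barrier, counted from the separated molecules, by 3.7 kcal/mol; both barriers are in electronic energy in the gas phase. The remaining level differs in both functional and basis set. Set against B3LYP-D3(BJ)/def2-SVP, ωB97X-D/6-311+G(d,p)//B3LYP-D3(BJ)/def2-SVP raises the barrier, counted from the separated molecules, by 6.8 kcal/mol; both barriers are in electronic energy in the gas phase.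

Now the barriers themselves, in the same order, with the geometry's own level in front. On the geometries optimised at B3LYP-D3(BJ)/def2-SVP, the saddle point's and those of the minima on both sides, the barrier in electronic energy above the separated molecules in the gas phase comes to 7.4 kcal/mol at B3LYP-D3(BJ)/def2-SVP, 5.6 kcal/mol at B3LYP-D3(BJ)/6-31G(d), 11.1 kcal/mol at M06-2X/6-31G(d) and 14.2 kcal/mol at ωB97X-D/6-311+G(d,p).

Now the other end of the path, the product against the two separated reactants. The calculation sets the step at a reaction energy of -20.8 kcal/mol at B3LYP-D3(BJ)/def2-SVP in the gas phase, in electronic energy, between the separate, relaxed molecules of the two sides. Changing the basis set alone brings a reaction energy of -22.4 kcal/mol at B3LYP-D3(BJ)/6-31G(d)//B3LYP-D3(BJ)/def2-SVP in the gas phase, in electronic energy, between the separate, relaxed molecules of the two sides. Next in the order stands a reaction energy of -28.2 kcal/mol at M06-2X/6-31G(d)//B3LYP-D3(BJ)/def2-SVP in the gas phase, in electronic energy, between the separate, relaxed molecules of the two sides. The series closes with a reaction energy of -23.9 kcal/mol at ωB97X-D/6-311+G(d,p)//B3LYP-D3(BJ)/def2-SVP in the gas phase, in electronic energy, between the separate, relaxed molecules of the two sides.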